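Shown `COc1ccc(/[C:2](=[N:9]\C)[O:8][C:1](C)=O)cc1>>COc1ccc([C:2]([N:9](C)[C:1](C)=O)=[O:8])cc1`, the forecaster thought of the acetyl group moving from oxygen to nitrogen within one molecule. As drawn, from left to right, this step is a Mumm rearrangement. In the reactant, C2 carries the para-methoxyphenyl group, is singly bonded to O8 and is doubly bonded to N9, and N9 bears a methyl group. O8 is also bonded to C1, the carbonyl carbon of the acetyl group. In the product, N9 carries the methyl group, C2 and C1, while O8 is doubly bonded to C2 and has no bond to C1. Hence N9-C1 forms and O8-C1 breaks, while C2-O8 rises to a double bond and C2-N9 drops to a single bond.

The forecaster reasoned that the lone pair of N9 would attack C1 while O8-C1 lengthened and broke, all within a single elementary step. The forecaster pictured a tight ring through C2, O8, C1 and N9 at the transition state. The forecaster reasoned that the attacking atom would need little travel, since O8 and N9 stand on one carbon. Poor angles at C1 in that ring should raise the electronic cost. The forecaster thought the acetyl carbon a good electrophile. The forecaster argued that the para-methoxyphenyl group would feed electron density into C2 and make N9 a somewhat better nucleophile. The forecaster reasoned that the same group would ease the positive character on C2 as O8 took on carbonyl character. The forecaster judged that the barrier would come from an unassisted shift through that ring, and that the aryl group would trim it somewhat. The forecaster expected the step to run downhill, since the leaving oxygen would become part of a conjugated carbonyl in the product. A downhill step that makes and breaks its bonds in one tight ring should have partial bonds of similar length. With C1 between those bonds, the transition state should be central. The forecaster inferred a length for N9-C1, a length for O8-C1 and a height for the barrier.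

The calculation takes up these questions in turn, beginning with the height of the barrier. What follows is electronic energy at ωB97M-V/def2-TZVP on geometries from B3LYP-D3(BJ)/def2-SVP in the gas phase wherever nothing else is named, with each barrier counted from the reactant at its lowest located minimum. For this shift of the acetyl group the calculation gives a barrier in electronic energy above the reactant at its lowest located minimum at ωB97M-V/def2-TZVP//B3LYP-D3(BJ)/def2-SVP in the gas phase that comes to 18.9 kcal/mol. The blind forecast of 28.0 kcal/mol for the barrier in electronic energy above the reactant at its lowest located minimum at ωB97M-V/def2-TZVP//B3LYP-D3(BJ)/def2-SVP in the gas phase was 9.1 kcal/mol too high. Across the step as a whole there stands a reaction energy in electronic energy between the separate, relaxed molecules of the two sides at ωB97M-V/def2-TZVP//B3LYP-D3(BJ)/def2-SVP in the gas phase that comes to -16.7 kcal/mol.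

The structure at the top of the climb has a single imaginary frequency of 348i cm-1. N9-C1 makes up 50% of the stretching of the two forming and breaking bonds in the imaginary mode, and O8-C1 makes up 50% of the stretching of the two forming and breaking bonds in the imaginary mode. Now the lengths of the two bonds at the acetyl carbon. On the oxygen side the path opens with O8-C1 at 1.38 Å at the reactant end of the path, and next comes O8-C1 at 1.71 Å at the transition state. The forecast of 1.80 Å for O8-C1 was 0.09 Å too long, which counts as a hit. The nitrogen side has N9-C1 at 1.89 Å. The forecast of 1.85 Å for N9-C1 was 0.04 Å too short, which counts as a hit. The path closes with N9-C1 at 1.41 Å at the product end of the path.

The electronic structure of the saddle point comes next, and the bond orders are of Wiberg's kind, in the IAO basis and the charges are IAO charges, at B3LYP-D3(BJ)/def2-SVP. At the acetyl carbon the optimised structure has N9-C1 with a bond order of 0.42 at the transition state and O8-C1 with a bond order of 0.52. Around C2 stand C2-O8 with a bond order of 1.25 and C2-N9 with a bond order of 1.53. The charges come in pairs. One pair is -0.33 e on O8 at the reactant end of the path and -0.44 e on O8 at the transition state. Another is -0.33 e on N9 at the reactant end of the path and -0.28 e on N9 at the transition state. The third is 0.54 e on C1 at the reactant end of the path and 0.51 e on C1 at the transition state. How far have the two bonds come? N9-C1 has made 38% of its change in bond order, and O8-C1 has made 48% of its change in bond order. On average the two forming and breaking bonds stand at 43% of their change in bond order, with a synchronicity of 0.89 at the transition state. The blind forecast that the transition state would be central holds: the transition state is central.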